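In `[CH2:1]=[CH:8]/[CH:9]=[CH:6]\[C@H:4](C)OC(C)C` the saturated carbon C4 carries the hydrogen H4, a methyl group and an isopropoxy group, and it is joined through C6 to a chain of two double bonds that ends at the methylene carbon C1. The product `[CH3:1]/[CH:8]=[CH:9]\[CH:6]=[C:4](\C)OC(C)C` has the former H4 on C1, which is now a methyl carbon. Reading the two drawings against each other, H4-C4 breaks and H4-C1 forms. C4-C6 rises to a double bond and C6-C9 drops to a single bond. C9-C8 rises to a double bond and C8-C1 drops to a single bond.

From the structures alone, a forecaster expected a hydrogen shift in one motion. The forecaster reasoned that the climb would be costly because the bond to H4 must be partly broken at the saddle point while the chain folds into a loop. It reasoned that the oxygen on C4 should stabilise positive character developing there as H4 departs, and that the methyl group should help in the same sense to a smaller extent. The forecaster concluded that the barrier should lie somewhat below that of an unsubstituted chain. For the reaction energy, the forecaster argued that the product would keep its conjugated chain and would add an oxygen lone pair conjugated to it. It thought that the new double bond at C4 would carry more substituents than the terminal one it replaces, so the shift should release energy.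

A convention is needed now: energies are given in electronic energy at ωB97M-V/def2-TZVP//B3LYP-D3(BJ)/def2-SVP in the gas phase, unless something else is named, and a barrier is counted from the reactant at its lowest located minimum. For the climb from C4 to C1 the calculation finds a barrier in electronic energy above the reactant at its lowest located minimum at ωB97M-V/def2-TZVP//B3LYP-D3(BJ)/def2-SVP in the gas phase that comes to 37.0 kcal/mol. The blind forecast of 32.0 kcal/mol for the barrier in electronic energy above the reactant at its lowest located minimum at ωB97M-V/def2-TZVP//B3LYP-D3(BJ)/def2-SVP in the gas phase was 5.0 kcal/mol too low. Across the step stands a reaction energy of -7.1 kcal/mol in electronic energy between the separate, relaxed molecules of the two sides at ωB97M-V/def2-TZVP//B3LYP-D3(BJ)/def2-SVP in the gas phase. On the balance of the two sides, the blind forecast of -6.0 kcal/mol for the reaction energy in electronic energy between the separate, relaxed molecules of the two sides at ωB97M-V/def2-TZVP//B3LYP-D3(BJ)/def2-SVP in the gas phase was 1.1 kcal/mol too high, which counts as a hit.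

The same saddle point carries other values at other levels: on the geometries optimised at B3LYP-D3(BJ)/def2-SVP, the saddle point's and those of the minima on both sides, the barrier in electronic energy above the reactant at its lowest located minimum in the gas phase comes to 32.6 kcal/mol at B3LYP-D3(BJ)/def2-SVP, 36.6 kcal/mol at ωB97X-D/6-311+G(d,p), 34.2 kcal/mol at ωB97X-D/def2-SVP, 37.0 kcal/mol at ωB97X-D/def2-TZVP and 37.0 kcal/mol at ωB97M-V/def2-TZVP. Against the geometry's own level, in electronic energy in the gas phase, the change from B3LYP-D3(BJ)/def2-SVP to ωB97X-D/def2-SVP//B3LYP-D3(BJ)/def2-SVP raises the barrier, counted from the reactant at its lowest located minimum, by 1.7 kcal/mol. With another basis set, in electronic energy in the gas phase, the change from B3LYP-D3(BJ)/def2-SVP to ωB97X-D/6-311+G(d,p)//B3LYP-D3(BJ)/def2-SVP raises the barrier, counted from the reactant at its lowest located minimum, by 4.0 kcal/mol. Likewise, in electronic energy in the gas phase, the change from B3LYP-D3(BJ)/def2-SVP to ωB97X-D/def2-TZVP//B3LYP-D3(BJ)/def2-SVP raises the barrier, counted from the reactant at its lowest located minimum, by 4.5 kcal/mol. The medium comes next: going from the gas phase to the SMD (solvation model based on density) continuum model of toluene at B3LYP-D3(BJ)/def2-SVP, in electronic energy, moves the barrier, counted from the reactant at its lowest located minimum, by 0.4 kcal/mol, which counts as about the same. For the polar continuum, going from the gas phase to the SMD (solvation model based on density) continuum model of acetonitrile at B3LYP-D3(BJ)/def2-SVP, in electronic energy, moves the barrier, counted from the reactant at its lowest located minimum, by 0.8 kcal/mol, which counts as about the same.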